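The forecaster had the drawn structures, the list of changing bonds, the level, the medium and the question in front of it. What it could not see was any number from the calculation. I want to keep that split straight in these notes, so I start where it started, with the step as drawn: `C/[N:8]=[CH:6]/[CH:9]=[C:2](/C1CCC1)[O:3][C:5](C)=O>>C[N:8](/[CH:6]=[CH:9]\[C:2](C1CCC1)=[O:3])[C:5](C)=O`.

As drawn, from left to right, this step is a 1,5-shift of an acyl group from oxygen to nitrogen.

Reading the left side by hand: N8 carries a methyl group and is double-bonded to C6. C6 is joined to C9, C9 is double-bonded to C2, and C2 carries O3 and a cyclobutyl ring. O3 holds the acetyl group through C5. On the right side, C5 is bonded to N8 and O3 is a ketone oxygen on C2. So N8-C5 forms and O3-C5 breaks. C6-C9 rises to a double bond and C2-O3 rises to a double bond. N8-C6 drops to a single bond and C9-C2 drops to a single bond.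

Now the forecaster's line of thought. The forecaster pictured the lone pair of N8 attacking C5 while O3 let go of that same carbon. The forecaster reasoned that pulling the carbonyl carbon out of its plane would cost energy with no solvent to help. From that it judged what the barrier should be. The forecaster reasoned that a strong driving force should keep the transition state from being late. The forecaster thought that the tetrahedral arrangement at C5 would need both partial bonds fairly well developed at once. It expected N8-C5 and O3-C5 to reach much the same stretched length, with the forming bond a little the longer. It concluded that the transition state would be central.

Now the calculation, and energies need their convention set down. Unless something else is named, an energy here is an electronic energy at ωB97M-V/def2-TZVP on geometries from B3LYP-D3(BJ)/def2-SVP in the gas phase, and a barrier is counted from the minimum at the reactant end of the path.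

How high is the climb? In the calculation, the barrier in electronic energy above the minimum at the reactant end of the path in the gas phase, always with the saddle point and the minima on both sides as optimised at B3LYP-D3(BJ)/def2-SVP, comes to 8.2 kcal/mol at B3LYP-D3(BJ)/def2-SVP, 8.9 kcal/mol at B3LYP-D3(BJ)/def2-TZVP, 8.9 kcal/mol at ωB97X-D/def2-SVP, 9.9 kcal/mol at ωB97X-D/def2-TZVP and 9.9 kcal/mol at ωB97M-V/def2-TZVP. The blind forecast of 28.0 kcal/mol for the barrier in electronic energy above the minimum at the reactant end of the path at ωB97M-V/def2-TZVP//B3LYP-D3(BJ)/def2-SVP in the gas phase came out 18.1 kcal/mol too high.

The two ends of the path are separated by a -6.3 kcal/mol reaction energy in electronic energy between the minima at the two ends of the path at ωB97M-V/def2-TZVP//B3LYP-D3(BJ)/def2-SVP in the gas phase.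

Next, the geometry at the saddle point. On the forming bond, the calculation sets an N8-C5 distance of 1.40 Å at the product end of the path beside an N8-C5 distance of 1.85 Å at the transition state. The forecast of 1.95 Å for N8-C5 came out 0.10 Å too long, which counts as a hit.

The breaking bond goes from an O3-C5 distance of 1.37 Å at the reactant end of the path to an O3-C5 distance of 1.54 Å at the transition state. The forecast of 1.85 Å for O3-C5 came out 0.31 Å too long.

Lengths alone leave open how far the electrons have moved, so bond orders come next. The charges are IAO charges and the bond orders are of Wiberg's kind, in the IAO basis, at B3LYP-D3(BJ)/def2-SVP. The two bonds at C5 show an N8-C5 bond order of 0.46 at the transition state and an O3-C5 bond order of 0.69. Along the chain the optimised structure has a C6-C9 bond order of 1.24 and a C2-O3 bond order of 1.21. The remaining chain bonds stand at an N8-C6 bond order of 1.65 and a C9-C2 bond order of 1.52.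

Last question for these notes: where on the path does the saddle point lie? N8-C5 has covered 40% of the way to its product bond order, and O3-C5 has covered 30% of the way to its product bond order. On average the two forming and breaking bonds stand at 35% of their change in bond order. The blind forecast that the transition state would be central does not hold: the saddle point is early.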